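Take the reaction as it stands on the board, and read it with me from left to right: `CC(=O)[C:9]#[N+:1][O-:6].CC(C)[C:4]#[CH:2]>>CC(=O)[c:9]1[n:1][o:6][cH:2][c:4]1C(C)C`. Which groups sit at the reacting atoms? In the left-hand molecule, C9 carries an acetyl group: the carbonyl carbon of that group is bonded directly to C9, and it bears a methyl group. C9 has no other substituent, and the rest of its bonding goes to N1 through a drawn triple bond. N1 carries the formal positive charge and bears O6, and O6 carries the formal negative charge. O6 is a terminal atom, with N1 as its one neighbour. And the second molecule, what stands on its triple bond? C4 carries an isopropyl group, attached through the branching carbon of that group, while C2 carries a single hydrogen. So you have one substituted end and one terminal end on the alkyne.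

As drawn, from left to right, this step is a 1,3-dipolar cycloaddition of a nitrile oxide to an alkyne.

What must happen to get from the left side to the right? Two bonds form, and each joins one molecule to the other: C9-C4 forms, and O6-C2 forms. Which end of the alkyne goes to which end of the other molecule? As drawn, C9, the carbon with the acetyl group, joins C4, the carbon with the isopropyl group, and O6 joins C2, the carbon with the hydrogen. Does any bond break as drawn? None does: every atom keeps the neighbours it had on the left and gains the new ones. Now walk round the product: C9, N1, O6, C2, C4, and back to C9. That is a ring of five atoms, and C9-N1 and C4-C2, each drawn as a triple bond on the left, are now bonds of that ring. The formal charges on N1 and O6 are gone from the drawing. Where do the groups end up? The acetyl group stays on C9, the isopropyl group stays on C4, and the hydrogen stays on C2, which puts the two groups on neighbouring ring atoms, on either side of the new bond C9-C4. The carbonyl of the acetyl group is drawn the same on both sides. At the saddle point, the reacting atoms C9, N1, O6, C2 and C4 form a ring of five atoms.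

Counted from the complex of the two partners, the energies are electronic, at B3LYP-D3(BJ)/def2-SVP in the gas phase; how far a bond has come is measured by the share made of its change in Wiberg bond order from end to end of the path. The step has a barrier of 13.9 kcal/mol and a reaction energy of -78.3 kcal/mol. The saddle point in numbers: C9-C4 2.26 Å (bond order 0.26) and O6-C2 2.38 Å (bond order 0.18). There the two forming bonds have come 19% of their way on the mean; in its class, 118 steps computed alike, the median is 18% and eight of ten lie between 16% and 20%: this step lies at the upper edge of that span, within a point of its end. Of these steps the half with a reaction energy of -76.2 kcal/mol or under has its saddle points at a median of 17%, the other half at 19%: in this class the bonds have come less far at the saddle points of the more downhill steps; this step is of the more downhill half. Three classes, computed alike and ordered by their median reaction energies, each with that median and, behind it, the median of how far the bonds have come at its saddle points: this step's own class, 118 steps: -76.2 kcal/mol, 18%; 142 steps of the kind a loss of carbon dioxide from a beta-lactone ([2+2] cycloreversion to an alkene): -14.7 kcal/mol, 59%; 46 steps of the kind a 1,3-shift of a silyl group from nitrogen to oxygen: +9.2 kcal/mol, 51%. On a next step of this step's class allow for 2 points to either side of the class's median: eight of ten or more of its steps lie within that; less far the more downhill that next step is.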